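`[Pd:2](<-[P:3](C(C)(C)C)(c1ccccc1-c1ccccc1)C(C)(C)C)([Br:1])[CH2:6][CH2:5]c1n(c(nn1)SCC(NO)=O)Cc1ccc(Br)c2c1cccc2`

Our organic partner is a triazole with a thioether arm ending in a hydroxamic acid and a bromonaphthylmethyl group on a ring nitrogen, and it sits on palladium through C6, the terminal methylene of an ethyl chain whose other carbon, C5, carries the triazole. Here is the palladium alkyl turning into its alkene hydride: `[Pd:2](<-[P:3](C(C)(C)C)(c1ccccc1-c1ccccc1)C(C)(C)C)([Br:1])[CH2:6][CH2:5]c1n(c(nn1)SCC(NO)=O)Cc1ccc(Br)c2c1cccc2>>[PdH:2]<-1(<-[P:3](c2c(-c3ccccc3)cccc2)(C(C)(C)C)C(C)(C)C)([Br:1])<-[CH:5](=[CH2:6]1)c1nnc(SCC(=O)NO)n1Cc1c2ccccc2c(Br)cc1`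

The step is a beta-hydride elimination at palladium. In the starting complex Pd2 carries a biphenylyl di-tert-butylphosphine and bromide. Behind both geometries and energies stands the neural network potential OrbMol v2. As drawn, Pd2-H5 forms, and C5-H5 breaks; C5 joins Pd2 as part of the bound alkene. The working atoms are Pd2, C6, C5 and H5, while the triazole with its arm and naphthalene rides along on C5.

The drawing leaves some things open. Where is H5 before it moves? At the start H5 and C5 are held by Pd2 in an agostic contact, which the drawing omits. What faces what across the metal, and does anything reshuffle along the way? On Pd2, C6 lies opposite P3 at the start and the former H5 opposite Br1 at the end, and no rearranged form was examined.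

Now follow the hydrogen as it travels. C5-H5 goes from 1.18 Å in the starting form to 1.60 Å at the top of the barrier. Pd2-H5 runs from 1.54 Å at the top of the barrier to 1.50 Å in the final form. The angle P3-Pd2-H5 is 84° at the top of the barrier and 70° in the final form.

Next comes the carbon frame, which turns from an alkyl into a bound alkene. Pd2-C5 is 2.33 Å in the starting form and 2.25 Å at the top of the barrier. At the top of the barrier Pd2-C6 is 2.13 Å; it is 2.00 Å in the starting form and 2.33 Å in the final form. C6-C5 moves from 1.49 Å through 1.40 Å at the top of the barrier to 1.36 Å.

The remaining ligands also take part. Pd2-P3 goes from 2.44 Å through 2.36 Å at the top of the barrier to 2.30 Å. In the starting form Pd2-Br1 is 2.48 Å, at the top of the barrier 2.54 Å, in the final form 2.59 Å.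

OrbMol v2 approximates ωB97M-V/def2-TZVPD, and a small network trained at this level on like steps corrected the electronic energies. Now to the energies. The zero is the starting minimum, with gas-phase electronic energy. The path from alkyl to hydride crosses a saddle point 1.5 kcal/mol above the start. A single initial conformer stands behind the barrier. The end lies 3.3 kcal/mol below the start. One barrier of the step, forward or back, is near the error of the method. Zero-point energy is not part of the electronic energies, and a hydrogen moves in this step. The earlier and later steps of the cycle were not calculated.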